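The forecaster could see the two structures, the bonds that change, the level of theory and the medium. It could see no number of the calculation: no energy, no length, no charge. The reaction as drawn is `Cl/[CH:8]=[CH:7]/[CH:5]=[CH2:9].Fc1ccc(C[CH:4]=[O:1])cc1>>Fc1ccc(C[C@H:4]2[CH2:9][CH:5]=[CH:7][C@H:8](Cl)[O:1]2)cc1`.

As drawn, from left to right, this step is a hetero-Diels-Alder reaction of a diene with a heterodienophile.

Partner A is `[CH2:9]=[CH:5]/[CH:7]=[CH:8]/Cl`, which bears C5, C7, C8 and C9, and partner B is `[O:1]=[CH:4]Cc1ccc(F)cc1`, which bears O1 and C4.

What do the drawn structures settle? Partner A is a chain of four carbons, C8, C7, C5 and C9 in that sequence. Chlorine sits on C8, and C9 is a methylene end. Partner B is an aldehyde: C4 is the carbonyl carbon, O1 its oxygen, and a methylene links C4 to a ring bearing fluorine. Two bonds form, C9-C4 and C8-O1. They close a six-membered ring of O1 and five carbons. C5-C7 rises to a double bond. C9-C5 drops to a single bond, and C7-C8 drops to a single bond. C4-O1 drops to a single bond too.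

Which new bond should run ahead? The forecaster reasoned that C4 would be the electrophilic site of partner B. It thought O1 would be a poor nucleophile toward a carbon end unless that end were electron-poor. The forecaster argued that the chlorine on C8 would push electron density along the diene and enrich C9 above all, which would make C9 the nucleophilic end. The forecaster expected positive character to build on C8 and expected O1 to close onto it later along the path. From this the forecaster concluded that C9-C4 should be the more advanced bond at the transition state, while C8-O1 should lag and stay long.

What height should the barrier have? The forecaster reasoned that a plain aldehyde would be a sluggish partner. It expected only mild help from the chlorine on partner A. It thought the fluorine-bearing ring would contribute little behind its methylene. The forecaster inferred a figure for the barrier from these points.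

And the look of the transition state as a whole? The forecaster judged it to be central, because one bond should be advanced while the other should still be long.

Now the calculation, and how high the climb comes out. What follows is electronic energy at ωB97M-V/def2-TZVP on geometries from B3LYP-D3(BJ)/def2-SVP in the gas phase, with each barrier counted from the separated molecules, wherever nothing else is named. The calculation arrives at a barrier of 23.1 kcal/mol at ωB97M-V/def2-TZVP//B3LYP-D3(BJ)/def2-SVP in the gas phase, in electronic energy, above the separated molecules. The blind forecast of 28.0 kcal/mol for the barrier in electronic energy above the separated molecules at ωB97M-V/def2-TZVP//B3LYP-D3(BJ)/def2-SVP in the gas phase turned out 4.9 kcal/mol too high.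

What lies at the other end of the path? For the step as a whole, the calculation reports a reaction energy of -33.5 kcal/mol at ωB97M-V/def2-TZVP//B3LYP-D3(BJ)/def2-SVP in the gas phase, in electronic energy, between the separate, relaxed molecules of the two sides.

How do the frontier orbitals of the separate partners stand? In the calculation, partner A has the HOMO of partner A at -6.5 eV at B3LYP-D3(BJ)/def2-SVP and the LUMO of partner A at -1.2 eV at B3LYP-D3(BJ)/def2-SVP. Partner B has the HOMO of partner B at -6.7 eV at B3LYP-D3(BJ)/def2-SVP and the LUMO of partner B at -0.9 eV at B3LYP-D3(BJ)/def2-SVP. The gap from the HOMO of partner A to the LUMO of partner B at B3LYP-D3(BJ)/def2-SVP, 5.6 eV, and the gap from the HOMO of partner B to the LUMO of partner A at B3LYP-D3(BJ)/def2-SVP, 5.5 eV, are about the same.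

How long are the two new bonds at the saddle point? The optimised structure has C9-C4 at 2.01 Å at the transition state. The forecast of 2.10 Å for C9-C4 turned out 0.09 Å too long, which counts as a hit. The same structure has C8-O1 at 2.07 Å. The forecast of 2.35 Å for C8-O1 turned out 0.28 Å too long. In the finished ring the computed values are C9-C4 at 1.53 Å at the product end of the path and C8-O1 at 1.37 Å.

How much charge has moved between the partners? By bond order is meant the Wiberg bond order in the IAO basis, by charge the IAO charge, at B3LYP-D3(BJ)/def2-SVP. Partner A has given up 0.22 e of charge at the transition state, and partner B has taken up 0.22 e of charge at the transition state. Atom by atom, partner A has C9 with a charge of -0.30 e at the reactant end of the path and C9 with a charge of -0.30 e at the transition state. It also has C8 with a charge of -0.13 e at the reactant end of the path and C8 with a charge of -0.01 e at the transition state. Partner B has C4 with a charge of 0.28 e at the reactant end of the path and C4 with a charge of 0.16 e at the transition state. Its oxygen appears as O1 with a charge of -0.38 e at the reactant end of the path and O1 with a charge of -0.46 e at the transition state.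

How far has each bond come at the saddle point? Within partner A, the computed structure has a C5-C7 bond order of 1.43, a C9-C5 bond order of 1.39 and a C7-C8 bond order of 1.42. Within partner B it has a C4-O1 bond order of 1.43. Between the partners, the bond order of C9-C4 at the transition state, 0.50, is larger than that of C8-O1, 0.32. C9-C4 has made 50% of its change in bond order at the transition state, and C8-O1 has made 31% of its change in bond order. C9-C4 is further along than C8-O1 at the transition state. The two forming bonds have made 40% of their change in bond order on average at the transition state. The blind forecast that the transition state would be central holds: the saddle point is central.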